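Notes to self on this cycloaddition step. The six-membered ring of `C[c:2]1[n:9][cH:10][cH:7][n:11][n:5]1` holds three nitrogens. C2 carries a methyl group and sits between N5 and N9. C7 carries a hydrogen and sits between N11 and C10, and C10 carries a hydrogen too and links C7 to N9. N5 and N11 are bonded to each other in the ring. In `[CH2:8]=[C:1](C)SC` the alkene carbon C1 carries a methylthio group and a methyl group, and C8 is a methylene end. Two bonds form, C2-C8 and C7-C1, and the alkene then bridges C2 and C7 in `CS[C@:1]1(C)[CH2:8][C@@:2]2(C)[N:9]=[CH:10][C@@H:7]1[N:11]=[N:5]2`. In the product N5-N11 is a double bond and so is N9-C10, while C1-C8 has dropped to a single bond.

From the structures alone, the forecaster reasoned that the ring would act as an electron-poor diene and the alkene as an electron-rich partner. The forecaster argued that C2 would be the more electron-deficient ring end because two nitrogens flanked it. The methylthio group should push electron density onto C8, which would make C8 the nucleophilic end. The best donor carbon should meet the best acceptor carbon, so C2-C8 was expected to change before C7-C1. The forecaster expected no intermediate on the way, and it concluded that the path would run in one stage. Strong charge-transfer character should keep the transition state from lying late, and the forecaster judged that it would be central. The sulfur and the extra ring nitrogen should lower the barrier, while the price of giving up the ring's electronic character and the groups on C1 should keep it up.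

Now the path itself. What follows is electronic energy at B3LYP-D3(BJ)/def2-SVP in the gas phase wherever nothing else is named, with each barrier counted from the complex of the two partners. By bond order is meant the Wiberg bond order in the IAO basis, by charge the IAO charge.

What to look at on the way up is the pair of distances C2-C8 and C7-C1, with their bond orders. On the climb, at 25% of the stretch of the path in which the bonds change the electronic energy at B3LYP-D3(BJ)/def2-SVP in the gas phase is 20.1 kcal/mol above the complex of the two partners, with C2-C8 at 2.27 Å (bond order 0.18), C7-C1 at 2.52 Å (0.11).

Where does the transition state lie? The transition state comes at 50% of the stretch of the path in which the bonds change. The calculation gives a barrier of 27.3 kcal/mol in electronic energy above the complex of the two partners at B3LYP-D3(BJ)/def2-SVP in the gas phase for that point, and beside it stands a barrier of 28.9 kcal/mol in electronic energy above the complex of the two partners at ωB97M-V/def2-TZVP//B3LYP-D3(BJ)/def2-SVP in the gas phase. On the height, the blind forecast of 20.0 kcal/mol for the barrier in electronic energy above the complex of the two partners at B3LYP-D3(BJ)/def2-SVP in the gas phase came out 7.3 kcal/mol too low. The blind forecast that the transition state would be central holds: judged by how far the bond changes have come, the transition state is central.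

Next, the two new bonds compared at the saddle. At the transition state, C7-C1 is less advanced than C2-C8. And how do they run along the whole stretch? C2-C8 reaches half of its change at 48% of the stretch of the path in which the bonds change, and C7-C1 reaches half of its change at 64% of that stretch. The blind forecast that C2-C8 would change before C7-C1 along the path has the numbers leaning its way: they put C2-C8 ahead, though not by enough on every measure for a firm call.

The same two distances are worth one more look close to the product end. There, at 95% of the stretch of the path in which the bonds change the electronic energy at B3LYP-D3(BJ)/def2-SVP in the gas phase is 6.5 kcal/mol above the complex of the two partners, with C2-C8 at 1.60 Å (bond order 0.91), C7-C1 at 1.79 Å (0.81). As for the profile as a whole, the blind forecast that the path would run in one stage holds: the path runs in one stage.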